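`C/[N:2]=[N+:6](\C)[N-:1]C1CC1.C1C[CH:8]=[CH:3]O1`

The ring of atoms in which the bonds change has five members at the saddle point, N2, N6, N1, C8 and C3, and this is the reaction that assembles it: `C/[N:2]=[N+:6](\C)[N-:1]C1CC1.C1C[CH:8]=[CH:3]O1>>C[N:2]1[N:6](C)[N:1](C2CC2)[C@@H:8]2CCO[C@H:3]12`. As drawn, from left to right, this step is a 1,3-dipolar cycloaddition of an azimine to an alkene. Note to self: read the two molecules atom by atom. The azimine is a chain of three nitrogens. N2 carries a methyl group and is double-bonded to N6; N6 carries the positive charge and a second methyl group; N1 carries the negative charge and a cyclopropyl group. The alkene is a five-membered ring with one oxygen, and its double bond is C3-C8: C3 bears the ring oxygen and a hydrogen, C8 a ring methylene and a hydrogen. Two bonds form, N2-C3 and N1-C8. N2-N6 drops to a single bond, and C3-C8 drops to a single bond. The saddle point is endo: the rest of the alkene's ring points to the side of N6. New in the product is a five-membered ring of three nitrogens and two carbons, fused to the oxygen ring along C3-C8 and free of formal charges; C3 now bears N2, and C8 bears N1. The two barriers told here count from the separated molecules; in this class two molecules meet at the saddle point; all at B3LYP-D3(BJ)/def2-SVP in the gas phase, the geometries and harmonic frequencies too. To the electronic barrier is added the change in zero-point energy, the energy that a molecule's vibrations keep even at absolute zero. In electronic energy the barrier is 12.6 kcal/mol, with zero-point energy 13.8 kcal/mol: this step's correction comes to +1.2 kcal/mol. 198 steps of the class are counted: their median correction is +1.6 kcal/mol, and four of five run from +1.2 kcal/mol to +2.0 kcal/mol; this step's correction lies at the lower end of that range. An estimate for a further step of the class: its electronic barrier and 1.6 kcal/mol on top, give or take 0.4 kcal/mol; at least four counted steps in five bear that out. For this step the sum is 14.2 kcal/mol, the computed barrier 13.8 kcal/mol: a gap of 0.4 kcal/mol, inside the margin.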